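`C[C@:5]12C[C@H](C(F)(F)F)[C@H:2]([CH:1]=[N:8]1)[N:7]=[N:9]2`

Start with the drawing and ask what sits where. C5 carries a methyl group, a ring methylene, N8 and N9. C2 carries a hydrogen, C1 and N7, and its remaining neighbour is the ring carbon that bears the trifluoromethyl group. Here is the step as drawn: `C[C@:5]12C[C@H](C(F)(F)F)[C@H:2]([CH:1]=[N:8]1)[N:7]=[N:9]2>>C[C:5]1=[N:8][CH:1]=[CH:2][C@@H](C(F)(F)F)C1.[N:7]#[N:9]`.

What has to change? Two bonds break, C5-N9 and N7-C2, and N7 and N9 leave as one molecule, in which N9-N7 rises to a triple bond. In what stays behind, C5-N8 rises to a double bond, C2-C1 rises to a double bond, and C1-N8 drops to a single bond. How large is the ring that remains? Count it: C5, N8, C1, C2, the carbon with the trifluoromethyl group and the methylene make six atoms. The step drawn here, read from left to right, is a retro-Diels-Alder loss of dinitrogen from the bicyclic adduct of an azine and an alkene.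

The saddle point and the minima on both sides were optimised at B3LYP-D3(BJ)/def2-SVP, and every other level you meet below is a single point on those geometries. For the energies, the level is B3LYP-D3(BJ)/def2-SVP in the gas phase and the energies are given in electronic energy, unless something else is named; a barrier is counted from the reactant at its lowest located minimum. Two questions are open. How high is the barrier, and what does each level make of it?

Begin at the geometry's own level, where the calculation arrives at a barrier of 6.7 kcal/mol in electronic energy above the reactant at its lowest located minimum at B3LYP-D3(BJ)/def2-SVP in the gas phase. And the two sides of the step? For them you have a reaction energy in electronic energy between the separate, relaxed molecules of the two sides at B3LYP-D3(BJ)/def2-SVP in the gas phase that comes to -32.7 kcal/mol.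

Now leave the structures alone and move on to the next name. On those geometries you find a barrier of 6.3 kcal/mol in electronic energy above the reactant at its lowest located minimum at B3LYP/6-31G(d)//B3LYP-D3(BJ)/def2-SVP in the gas phase. Its counterpart for the two sides is a reaction energy in electronic energy between the separate, relaxed molecules of the two sides at B3LYP/6-31G(d)//B3LYP-D3(BJ)/def2-SVP in the gas phase that comes to -35.9 kcal/mol. What is the shift? Set against B3LYP-D3(BJ)/def2-SVP, B3LYP/6-31G(d)//B3LYP-D3(BJ)/def2-SVP moves the barrier, counted from the reactant at its lowest located minimum, by 0.4 kcal/mol, which counts as about the same, both in electronic energy in the gas phase.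

Next comes a pair, one basis set after the other. With the first of the pair you find a barrier of 9.7 kcal/mol in electronic energy above the reactant at its lowest located minimum at M06-2X/6-31G(d)//B3LYP-D3(BJ)/def2-SVP in the gas phase. The two sides come with a reaction energy in electronic energy between the separate, relaxed molecules of the two sides at M06-2X/6-31G(d)//B3LYP-D3(BJ)/def2-SVP in the gas phase that comes to -31.1 kcal/mol. Set against B3LYP-D3(BJ)/def2-SVP, M06-2X/6-31G(d)//B3LYP-D3(BJ)/def2-SVP raises the barrier, counted from the reactant at its lowest located minimum, by 3.0 kcal/mol, both in electronic energy in the gas phase. Turn to the second of the pair, and the saddle point stands at a barrier of 8.6 kcal/mol in electronic energy above the reactant at its lowest located minimum at M06-2X/def2-TZVP//B3LYP-D3(BJ)/def2-SVP in the gas phase. Beside it you can write a reaction energy in electronic energy between the separate, relaxed molecules of the two sides at M06-2X/def2-TZVP//B3LYP-D3(BJ)/def2-SVP in the gas phase that comes to -37.7 kcal/mol. Set against B3LYP-D3(BJ)/def2-SVP, M06-2X/def2-TZVP//B3LYP-D3(BJ)/def2-SVP raises the barrier, counted from the reactant at its lowest located minimum, by 1.9 kcal/mol, both in electronic energy in the gas phase.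

Two names remain. On the same geometries you get a barrier of 10.1 kcal/mol in electronic energy above the reactant at its lowest located minimum at PBE0-D3(BJ)/def2-SVP//B3LYP-D3(BJ)/def2-SVP in the gas phase. Note next to it a reaction energy in electronic energy between the separate, relaxed molecules of the two sides at PBE0-D3(BJ)/def2-SVP//B3LYP-D3(BJ)/def2-SVP in the gas phase that comes to -24.9 kcal/mol. Set against B3LYP-D3(BJ)/def2-SVP, PBE0-D3(BJ)/def2-SVP//B3LYP-D3(BJ)/def2-SVP raises the barrier, counted from the reactant at its lowest located minimum, by 3.4 kcal/mol, both in electronic energy in the gas phase.

And the last name? Here those geometries yield a barrier of 10.3 kcal/mol in electronic energy above the reactant at its lowest located minimum at ωB97X-D/6-311+G(d,p)//B3LYP-D3(BJ)/def2-SVP in the gas phase. For the two sides there is a reaction energy in electronic energy between the separate, relaxed molecules of the two sides at ωB97X-D/6-311+G(d,p)//B3LYP-D3(BJ)/def2-SVP in the gas phase that comes to -34.7 kcal/mol. Set against B3LYP-D3(BJ)/def2-SVP, ωB97X-D/6-311+G(d,p)//B3LYP-D3(BJ)/def2-SVP raises the barrier, counted from the reactant at its lowest located minimum, by 3.6 kcal/mol, both in electronic energy in the gas phase.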